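`[CH2:8]=[CH:9][CH:5]=[O:4].CCO[CH:6]=[CH2:2]>>CCO[C@@H:6]1[O:4][CH:5]=[CH:9][CH2:8][CH2:2]1`

`FC(F)(F)[C:5]([CH:9]=[CH2:8])=[O:4].CCO[CH:6]=[CH2:2]>>CCO[C@@H:6]1[O:4][C:5](C(F)(F)F)=[CH:9][CH2:8][CH2:2]1`

As drawn, from left to right, either reaction is a hetero-Diels-Alder reaction of a heterodiene with an alkene.

Same in both: the alkene is ethyl vinyl ether, with its ethoxy group on C6 and a methylene end at C2. Also the same is the four-atom chain of the other partner, running O4, C5, C9, C8, with a carbon-oxygen double bond between O4 and C5 and a carbon-carbon double bond between C9 and C8. In the formyl member that partner is acrolein; in the trifluoroacetyl member it is a vinyl ketone. Two bonds form in both reactions: C8-C2 and O4-C6. No bond breaks outright in either drawing. C5-O4, C8-C9 and C2-C6 each drop to a single bond, and C9-C5 rises to a double bond. The one change is the group on C9: formyl in the formyl member, trifluoroacetyl in the trifluoroacetyl member. Atom by atom, C5 bears a hydrogen in the formyl member and a trifluoromethyl group in the trifluoroacetyl member. C5 belongs to the reacting chain, is the end of neither new bond, and stands next to O4, which takes one of them. Each product is a dihydropyran: a six-membered ring of O4, C5, C9, C8, C2 and C6, with the ethoxy group on C6 and the ring double bond between C5 and C9. The trifluoroacetyl member's product carries its trifluoromethyl group on C5.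

All barriers here are electronic energies in the gas phase; both members' barriers are counted from the separated molecules; the geometries come from B3LYP-D3(BJ)/def2-SVP for both levels; two barriers that lie 1.0 kcal/mol or less apart count as too close to call. The members are compared by their exo transition states, and the endo ones are left out.

For the formyl member the barrier at B3LYP-D3(BJ)/def2-SVP is 11.0 kcal/mol, for the trifluoroacetyl member it is 5.3 kcal/mol; the trifluoroacetyl member's is the lower by 5.7 kcal/mol.

The barriers at ωB97M-V/def2-TZVP are 18.6 kcal/mol for the formyl member and 12.8 kcal/mol for the trifluoroacetyl member; the trifluoroacetyl member's is the lower by 5.8 kcal/mol.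

Between B3LYP-D3(BJ)/def2-SVP and ωB97M-V/def2-TZVP the two barriers move by +7.6 kcal/mol (the formyl member) and +7.5 kcal/mol (the trifluoroacetyl member): the gap (the trifluoroacetyl member's barrier less the formyl member's) goes from -5.7 kcal/mol to -5.8 kcal/mol and so moves by 0.1 kcal/mol.

With 110 pairs of 138 reactions of this class counted, by size, the median move is 7.1 kcal/mol for a barrier and 0.3 kcal/mol for a gap, and eight gaps of ten move by 0.5 kcal/mol or less; where the gap is called at B3LYP-D3(BJ)/def2-SVP, in 65 pairs, the order holds at ωB97M-V/def2-TZVP in 60, turns in none and is too close to call in 5; this pair is among those counted.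

When a further pair of the class is taken up, take the gap at B3LYP-D3(BJ)/def2-SVP as the estimate of the gap at ωB97M-V/def2-TZVP, usually to within 0.5 kcal/mol; a single barrier is another matter: its median move, 7.1 kcal/mol, is at least twice the gap's, 0.3 kcal/mol; none of these numbers says how accurate either level is.

Here the gap moves by 0.1 kcal/mol, which is within the allowance of 0.5 kcal/mol; the order of the two holds, with the trifluoroacetyl member the lower at B3LYP-D3(BJ)/def2-SVP as at ωB97M-V/def2-TZVP.

How often such an estimate holds was counted on some computed cases of the class; for further cases it may hold less often.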